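How high is the barrier for this step? That is a fair question, and the answer comes at the end of a walk through the structure, beginning with the drawing of this cobalt hydride alkene complex, which turns into a cobalt alkyl: `[CoH:3]<-1(<-[P:1](C)(C)C)(<-[C-]#[O+])(<-[C-:4]#[O+])<-[CH2:6]=[CH:2]1CN(OCc1ccc(cc1)OC)c1ccccn1>>[Co:3](<-[P:1](C)(C)C)(<-[C-]#[O+])([CH2:6][CH2:2]CN(OCc1ccc(cc1)OC)c1ncccc1)<-[C-:4]#[O+]`

How do you read the marks around the metal? Arrows in the drawing mark ligand atoms that lend electrons to the metal, and arrows from neighbouring carbons stand together for one side-on hold. What sits on the metal? At the start Co3 bears trimethylphosphine and two carbon monoxide ligands. The alkene is the remaining partner, with H3 held on cobalt beside it. Its carbons are C6, a terminal methylene, and C2, which carries a side chain ending in a nitrogen with a pyridine ring and a methoxybenzyloxy group. That far end takes no part in the change, and we can leave it aside.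

Where do the numbers come from? The origin of both geometries and energies is OrbMol v2, which is a neural network potential; OrbMol v2 aims to copy ωB97M-V/def2-TZVPD, and a small network trained at this level on like steps corrected energies and geometries alike.

Which atoms move? C2-H3 forms, and Co3-H3 and Co3-C2 pass into an agostic contact. What happens here is a hydride shift from cobalt to the inner carbon of a bound alkene.

Now for what the drawing leaves open. How does the alkene lie against the hydride? The alkene starts turned across the bond from Co3 to H3 and has not fully lined up at the saddle point. Where does the phosphine stand? On Co3, P1 starts beside H3, and at the end it still stands beside H3. What becomes of H3 once it reaches carbon? Though it is not drawn, at the end H3 and C2 are still held by Co3, an agostic contact. What about the spins? The complex was treated as a singlet throughout. And other arrangements around cobalt? One arrangement of the ligands was computed. And other sites on the side chain? No other reactive group of the molecule was tested.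

With those questions settled, follow the shape through the three points, taking the hydrogen first. At the transition state Co3-H3 stands at 1.49 Å; it is 1.47 Å at the start and 1.73 Å at the end. C2-H3 is 1.64 Å at the saddle point and 1.17 Å at the end. The angle Co3-H3-C2 measures 84° at the saddle. Next comes the link from cobalt to the alkene carbons. Co3-C2 is 2.05 Å at the start, 2.11 Å at the saddle point and 2.22 Å at the end. At the saddle point Co3-C6 is 2.04 Å, at the end 1.95 Å. C2-C6 passes from 1.40 Å at the start to 1.41 Å at the saddle and to 1.50 Å at the end. Last come the ligands that stay in place throughout. At the start Co3-P1 is 2.16 Å, at the transition state 2.20 Å, at the end 2.20 Å. At the saddle point Co3-C4 measures 1.76 Å; it is 1.80 Å at the start and 1.75 Å at the end.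

Now we can return to your question. Energies are gas-phase electronic energy, measured from the starting minimum. This step has a barrier that comes to 12.7 kcal/mol, alongside a barrier that comes to 9.3 kcal/mol for the way back. The barrier belongs to one starting conformer. The second minimum sits 3.4 kcal/mol above the first. The electronic energies include no zero-point energy, while a hydrogen moves in this step. The remaining steps of the cycle were not calculated. Which carbon ends on cobalt was set by the drawing and not found by the calculation.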